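I start with the drawing. Here is one reaction, `O=[C:9]=[CH:5]Br.COC(OC)[CH:1]=[O:3]>>COC(OC)[C@H:1]1[C@H:5](Br)[C:9](=O)[O:3]1`, and here the other, `O=[C:9]=[CH:5]Br.Fc1cc(F)cc([CH:1]=[O:3])c1>>O=[C:9]1[C@@H:5](Br)[C@H:1](c2cc(F)cc(F)c2)[O:3]1`. The bromine sits on C5. C9 is the central carbon of the ketene and carries its oxygen. The aldehyde carbon is C1, and its oxygen is O3. Two bonds form: C5-C1 and C9-O3. C1-O3 drops to a single bond, and C5-C9 drops to a single bond too. The product is drawn with a four-membered ring of three carbons and one oxygen. I keep the ketene fixed and change one group. That group stands directly on C1, an atom that gains a bond. In one member it is dimethoxymethyl, in the other 3,5-difluorophenyl. O3 is the neighbour of C1, so the group also stands next to the other forming bond.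

From the structures alone, the forecaster reasoned that O3 would attack C9 as a nucleophile. It expected positive charge to gather at C1. The forecaster thought that the aryl ring would spread this charge through conjugation despite the pull of its two fluorines. The forecaster argued that the acetal group would offer no conjugation. Its two oxygens should pull on C1 and make O3 a poorer nucleophile. The branched acetal carbon was thought to get in the way of the approaching ketene. The forecaster concluded that the 3,5-difluorophenyl member would have the lower barrier, and it guessed the size of the gap as well.

For the energies, the level is ωB97M-V/def2-TZVP//B3LYP-D3(BJ)/def2-SVP in the gas phase and the energies are given in electronic energy, unless something else is named; a barrier is counted from the separated molecules. The blind forecast that the 3,5-difluorophenyl member would have the lower barrier does not hold: the barrier in electronic energy above the separated molecules at ωB97M-V/def2-TZVP//B3LYP-D3(BJ)/def2-SVP in the gas phase for the 3,5-difluorophenyl member, 18.4 kcal/mol, is higher than that for the dimethoxymethyl member, 15.8 kcal/mol. On the size of the gap, the blind forecast of 2.0 kcal/mol for the gap by which the 3,5-difluorophenyl member would lie below the other, both barriers taken in electronic energy above the separated molecules at ωB97M-V/def2-TZVP//B3LYP-D3(BJ)/def2-SVP in the gas phase, came out 4.6 kcal/mol too large. I write the difference down plainly: the barrier in electronic energy above the separated molecules at ωB97M-V/def2-TZVP//B3LYP-D3(BJ)/def2-SVP in the gas phase of the 3,5-difluorophenyl member lies 2.6 kcal/mol above that of the dimethoxymethyl member. One more pair of barriers belongs beside it: the barrier in electronic energy above the separated molecules at B3LYP-D3(BJ)/def2-SVP in the gas phase for the dimethoxymethyl member, 11.4 kcal/mol, and that for the 3,5-difluorophenyl member, 11.6 kcal/mol, are about the same.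

Now I go inside each transition state. By bond order is meant the Wiberg bond order in the IAO basis, by charge the IAO charge, at B3LYP-D3(BJ)/def2-SVP. The changed group stands on C1. The bonds to ask about are C5-C1 and C9-O3, one member at a time. At the transition state of the dimethoxymethyl member, C9-O3 and C5-C1 are about equally far along. C9-O3 is further along than C5-C1 at the transition state of the 3,5-difluorophenyl member. How evenly do the two bonds change? The synchronicity at the transition state of the dimethoxymethyl member, 0.97, is larger than that at the transition state of the 3,5-difluorophenyl member, 0.58. How far have they come? The mean share of their change in bond order that the two forming bonds have made at the transition state of the dimethoxymethyl member, 33%, is smaller than that at the transition state of the 3,5-difluorophenyl member, 39%, and the transition state is early in both members. Where does the step end? The reaction energy in electronic energy between the separate, relaxed molecules of the two sides at ωB97M-V/def2-TZVP//B3LYP-D3(BJ)/def2-SVP in the gas phase for the 3,5-difluorophenyl member, -33.8 kcal/mol, is higher than that for the dimethoxymethyl member, -41.3 kcal/mol.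

Now the charges. I take C5 first, the atom that bears the bromine. The charge on C5 at the transition state of the dimethoxymethyl member, -0.38 e, and that at the transition state of the 3,5-difluorophenyl member, -0.40 e, are about the same. Then I turn to O3, the oxygen bonded to C1. The charge on O3 at the transition state of the dimethoxymethyl member, -0.41 e, is more negative than that at the transition state of the 3,5-difluorophenyl member, -0.31 e. Does the charge on O3 go along with the barrier in this pair?

In this pair the lower barrier in electronic energy above the separated molecules at ωB97M-V/def2-TZVP//B3LYP-D3(BJ)/def2-SVP in the gas phase goes with the more negative charge on O3 at the transition state.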